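Start with what you can read off the drawing, here for the nitro member: `O=[N+]([O-])/[CH:1]=[CH:2]/[CH:4]=[CH2:3].O=[N+]([O-])[C:6]#[C:7]C(F)(F)F>>O=[N+]([O-])[C@@H:1]1[CH:2]=[CH:4][CH2:3][C:7](C(F)(F)F)=[C:6]1[N+](=O)[O-]`. Look at the alkyne: C6 bears a nitro group and C7 a trifluoromethyl group. C1 and C3 are the two ends of the diene, and C1 bears a nitro group. Now the second reaction, with a methyl group in place of that nitro group on C1: `C/[CH:1]=[CH:2]/[CH:4]=[CH2:3].O=[N+]([O-])[C:6]#[C:7]C(F)(F)F>>C[C@H:1]1[CH:2]=[CH:4][CH2:3][C:7](C(F)(F)F)=[C:6]1[N+](=O)[O-]`. Where does the change sit? On C1, a reacting atom. C1-C6 forms there, and C3-C7 forms at the other end of the diene.

What should you expect from the structures alone? The forecaster reasoned that the barrier would fall as the diene became richer in electrons. The forecaster thought the methyl group would raise the occupied frontier level of the diene and strengthen its interaction with the empty level of the alkyne. The forecaster argued that the nitro group would pull density out of the diene, so that two electron-poor partners would have to react. It also expected the two nitro groups to come near each other at the transition state, with added repulsion. The forecaster concluded that the methyl member would have the lower barrier, and it guessed a figure for the gap.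

The setting, unless another is named: electronic energy, ωB97M-V/def2-TZVP//B3LYP-D3(BJ)/def2-SVP, the gas phase, with a barrier measured from the separated molecules. On the direction, the blind forecast that the methyl member would have the lower barrier holds: the barrier in electronic energy above the separated molecules at ωB97M-V/def2-TZVP//B3LYP-D3(BJ)/def2-SVP in the gas phase for the methyl member, 6.7 kcal/mol, is lower than that for the nitro member, 13.8 kcal/mol. The blind forecast of 5.0 kcal/mol for the gap by which the methyl member would lie below the other, both barriers taken in electronic energy above the separated molecules at ωB97M-V/def2-TZVP//B3LYP-D3(BJ)/def2-SVP in the gas phase, came out 2.1 kcal/mol too small. In the calculation, the barrier in electronic energy above the separated molecules at ωB97M-V/def2-TZVP//B3LYP-D3(BJ)/def2-SVP in the gas phase of the nitro member lies 7.1 kcal/mol above that of the methyl member.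

Now open the two transition states. By bond order is meant the Wiberg bond order in the IAO basis, by charge the IAO charge, at B3LYP-D3(BJ)/def2-SVP. The changed group stands on C1. What about C1-C6? C1-C6 at the transition state of the nitro member, 2.46 Å, is shorter than that bond at the transition state of the methyl member, 2.66 Å. And at the other end of the diene? C3-C7 at the transition state of the methyl member, 2.23 Å, is shorter than that bond at the transition state of the nitro member, 2.27 Å. Now compare the two bonds inside each member. For the nitro case, C3-C7 at the transition state of the nitro member, 2.27 Å, is shorter than C1-C6, 2.46 Å. For the methyl case, C3-C7 at the transition state of the methyl member, 2.23 Å, is shorter than C1-C6, 2.66 Å.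

What sits on the reacting carbons? At the diene end, the charge on C3 at the transition state of the methyl member, -0.26 e, is more negative than that at the transition state of the nitro member, -0.22 e. On the alkyne, the two members are about the same in the charge on C7 and the charge on C6, all at the transition state. How far along the path do these saddle points stand? The transition state is early in both members. And where does the step end? The reaction energy in electronic energy between the separate, relaxed molecules of the two sides at ωB97M-V/def2-TZVP//B3LYP-D3(BJ)/def2-SVP in the gas phase for the nitro member, -81.6 kcal/mol, is higher than that for the methyl member, -85.5 kcal/mol.

Which C1-C6 distance goes with which barrier in this pair?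

In this pair the lower barrier in electronic energy above the separated molecules at ωB97M-V/def2-TZVP//B3LYP-D3(BJ)/def2-SVP in the gas phase goes with the longer C1-C6 distance at the transition state.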